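The forecaster had the drawings of the two molecules, the list of bonds that change, the level and the medium in front of it, and no result of any calculation: no energy, no distance, no charge. Partner A is `[O:1]=[C:9]=CF`, which bears O1 and C9, and partner B is `CC[C:6](C)=[C:8]=O`, which bears C6 and C8. The step drawn here, read from left to right, is a [2+2] cycloaddition of two ketenes to a 4-alkylidene beta-lactone (the diketene type).

From the drawings alone, each partner is a ketene, a carbon-carbon double bond running straight into a carbon-oxygen double bond. C6 carries a methyl and an ethyl group. C9 sits between O1 and the carbon that bears the fluorine. The product has a four-membered ring. C6-C9 and C8-O1 are the two new bonds that close it. C8 keeps its outer oxygen as a carbonyl, and C9 keeps a double bond to the fluorine-bearing carbon outside the ring.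

The forecaster reasoned that the methyl and ethyl groups would make C6 the nucleophilic end of partner B. It thought that C9 would be strongly electrophilic. The forecaster expected C6 to attack C9 and charge to build on O1. It expected O1 to swing over to C8 afterwards to finish the ring. The carbon-carbon bond should therefore be well on its way at the saddle point, with the carbon-oxygen bond still long. The forecaster pictured a central transition state with the carbon-carbon bond in the lead. The forecaster guessed a figure for each of the two forming distances on that picture. For the barrier, it reasoned that closing the small ring would cost energy and that a somewhat zwitterionic transition state would add to the cost. It expected a good polar match between a dialkyl ketene and a fluoroketene to help. It expected the full substitution at C6 to push the barrier up a little. The forecaster judged the balance of these and guessed one figure.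

Now to the calculation. Unless something else is named, an energy here is an enthalpy at ωB97M-V/def2-TZVP on geometries from B3LYP-D3(BJ)/def2-SVP in the gas phase, and a barrier is counted from the complex of the two partners. The calculation finds a barrier in enthalpy above the complex of the two partners at ωB97M-V/def2-TZVP//B3LYP-D3(BJ)/def2-SVP in the gas phase that comes to 8.8 kcal/mol. The blind forecast of 20.0 kcal/mol for the barrier in enthalpy above the complex of the two partners at ωB97M-V/def2-TZVP//B3LYP-D3(BJ)/def2-SVP in the gas phase lies 11.2 kcal/mol over the calculated value. The whole step carries a -38.4 kcal/mol reaction energy in enthalpy between the minima at the two ends of the path at ωB97M-V/def2-TZVP//B3LYP-D3(BJ)/def2-SVP in the gas phase.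

The optimised saddle point has a single imaginary frequency of 226i cm-1. Across the new carbon-carbon contact the structure shows a C6-C9 distance of 1.63 Å at the transition state. The forecast of 2.05 Å for C6-C9 is 0.42 Å longer than the calculated value. The oxygen side of the ring has a C8-O1 distance of 2.47 Å. The forecast of 2.45 Å for C8-O1 is 0.02 Å shorter than the calculated value and counts as a hit. For scale, the ring has a C6-C9 distance of 1.52 Å at the product end of the path and a C8-O1 distance of 1.39 Å.

Next come the frontier orbitals of the two molecules. Partner B brings the HOMO of partner B at -5.9 eV at B3LYP-D3(BJ)/def2-SVP, and partner A brings the LUMO of partner A at -2.3 eV at B3LYP-D3(BJ)/def2-SVP. The gap from the HOMO of partner A to the LUMO of partner B at B3LYP-D3(BJ)/def2-SVP, 5.8 eV, is larger than the gap from the HOMO of partner B to the LUMO of partner A at B3LYP-D3(BJ)/def2-SVP, 3.7 eV.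

By bond order is meant the Wiberg bond order in the IAO basis, by charge the IAO charge, at B3LYP-D3(BJ)/def2-SVP. At the saddle point, partner B has given up 0.49 e of charge at the transition state. C6 starts with a charge of -0.19 e on C6 at the reactant end of the path and arrives at a charge of -0.03 e on C6 at the transition state. C8 starts with a charge of 0.40 e on C8 at the reactant end of the path and arrives at a charge of 0.53 e on C8 at the transition state.

The bonds themselves come next. The saddle point has a C6-C9 bond order of 0.74 and a C8-O1 bond order of 0.13. C6-C9 stands at 75% of its change in bond order, and C8-O1 stands at 13% of its change in bond order. For the pair, the two forming bonds have made 44% of their change in bond order on average. As for the overall look of the structure, the blind forecast that the transition state would be central holds: this is a central transition state.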